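The reactant `C[CH:5](C)[C:2]1([N+:9](=[O:1])[O-:7])CCCC1` is built on a five-membered carbon ring. Ring atom C2 bears the nitro group through N9, and N9 holds the two oxygens O1 and O7. C2 carries no hydrogen of its own. Next to it stands C5, a carbon outside the ring with two methyl groups and one hydrogen, H5. The step as drawn runs `C[CH:5](C)[C:2]1([N+:9](=[O:1])[O-:7])CCCC1>>C[C:5](C)=[C:2]1CCCC1.[N:9](=[O:1])[OH:7]`. The step drawn here, read from left to right, is a five-centre loss of nitrous acid from a nitroalkane.

Which bonds have to change? H5-O7 forms, while H5-C5 and C2-N9 break. C5-C2 rises to a double bond. The hydrogen on C5 has to reach an oxygen of the group on the neighbouring carbon, and that whole group has to part from the ring.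

Do these changes come apart, with an intermediate between them, or do they run as a single passage? Along the path the bonds change in one stage. For the two bonds to the travelling hydrogen, along the path H5-C5 and H5-O7 change together.

What does the saddle point look like? The optimised structure has H5-O7 at 1.34 Å and H5-C5 at 1.29 Å and C2-N9 at 2.38 Å at the transition state. The reactant end has H5-C5 at 1.10 Å at the reactant end of the path and C2-N9 at 1.56 Å. How do H5 and N9 stand to each other about the C5-C2 axis? The structure has an angle H5-C5-C2-N9 of -2° at the transition state. Which bonds carry the motion across the saddle point? The structure shows a single imaginary frequency of 952i cm-1. H5-O7 makes up 51% of the stretching of the three forming and breaking bonds in the imaginary mode, H5-C5 makes up 49% of the stretching of the three forming and breaking bonds in the imaginary mode, and C2-N9 makes up 0% of the stretching of the three forming and breaking bonds in the imaginary mode.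

How far has each bond come by this point? By bond order is meant the Wiberg bond order in the IAO basis, by charge the IAO charge. H5-O7 has made 45% of its change in bond order at the transition state, H5-C5 has made 52% of its change in bond order, and C2-N9 has made 80% of its change in bond order. Of the three, C2-N9 is further along than H5-O7 at the transition state, and C2-N9 is further along than H5-C5 at the transition state. And the two bonds that break, how much of each remains? The bond order of H5-C5 at the transition state, 0.47, is larger than that of C2-N9, 0.17. Where does the structure lie between the two ends of the path? On average the three forming and breaking bonds stand at 59% of their change in bond order at the transition state, and this is a central transition state.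

What happens to the charges on the hydrogen and on the nitrogen as the group parts? H5 carries a charge of 0.14 e on H5 at the reactant end of the path and a charge of 0.27 e on H5 at the transition state. N9 carries a charge of 0.54 e on N9 at the reactant end of the path and a charge of 0.24 e on N9 at the transition state.

How high is the climb to this structure? The level is B3LYP-D3(BJ)/def2-SVP in the gas phase, the energies are given in electronic energy and a barrier is counted from the minimum at the reactant end of the path, unless something else is named. In the calculation, the barrier in electronic energy above the minimum at the reactant end of the path in the gas phase, always with the saddle point and the minima on both sides as optimised at B3LYP-D3(BJ)/def2-SVP, comes to 40.9 kcal/mol at B3LYP-D3(BJ)/def2-SVP, 46.5 kcal/mol at M06-2X/6-311+G(d,p), 44.0 kcal/mol at ωB97X-D/6-311+G(d,p) and 44.2 kcal/mol at ωB97X-D/def2-TZVP.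

Where does the step end? The computed path closes with a reaction energy of 14.4 kcal/mol in electronic energy between the minima at the two ends of the path at B3LYP-D3(BJ)/def2-SVP in the gas phase.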